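On seeing `O=C1CC[N+:1](=[CH2:2])[N-:6]1.CC(C)O[CH:8]=[CH2:3]>>CC(C)O[C@H:8]1[CH2:2][N:1]2CCC(=O)[N:6]2[CH2:3]1`, the forecaster thought of a cyclic azomethine imine meeting an enol ether. The step drawn here, read from left to right, is a 1,3-dipolar cycloaddition of an azomethine imine to an alkene. Partner A is `[CH2:2]=[N+:1]1CCC(=O)[N-:6]1`, which bears N1, C2 and N6, and partner B is `[CH2:3]=[CH:8]OC(C)C`, which bears C3 and C8.

Partner A carries a five-membered ring that holds a carbonyl group, two methylene groups and two bonded nitrogens. In the drawing N1 bears the formal positive charge and a double bond to the methylene carbon C2, while N6, joined to the carbonyl carbon, bears the formal negative charge. N1 sits between C2 and N6, so these three atoms form the chain that the alkene must bridge. In partner B, C8 bears the isopropoxy group through its oxygen, and C3 is the terminal methylene carbon. Two bonds form, C2-C8 and N6-C3. In the drawn product, C2-N1 drops to a single bond and C8-C3 drops to a single bond. C2 becomes a ring methylene between N1 and C8, and C3 becomes a ring methylene between C8 and N6. The product has two five-membered rings that share the nitrogen-nitrogen bond, and the isopropoxy group stays on C8.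

The forecaster reasoned that partner A carried its positive charge on C2 and its negative charge on N6. The forecaster assumed that the isopropoxy group would push electron density toward C3 and leave C8 as the carbon best able to bear positive charge. Joining C2 to C8 and N6 to C3 would then pair the ends with mismatched polarity. The forecaster expected this mismatch to raise the barrier. The forecaster thought that the acyl group on N6 would temper the reactivity of the dipole. The forecaster inferred a barrier from these two arguments. The forecaster judged N6 a softer and more delocalized nucleophile, and it expected a somewhat shorter forming bond at C2-C8 than at N6-C3. The forecaster reasoned that neither pairing would offer a strong zwitterionic shortcut, and it concluded that the transition state would be central.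

In the calculation, along the path the bonds change in one stage. Here the level is ωB97M-V/def2-TZVP//B3LYP-D3(BJ)/def2-SVP in the gas phase, energies are told in electronic energy and a barrier is measured from the complex of the two partners, save where something else is named. The transition state computed for this step is the exo one; the endo one lies lower in energy. The climb comes out as a barrier of 21.8 kcal/mol at ωB97M-V/def2-TZVP//B3LYP-D3(BJ)/def2-SVP in the gas phase, in electronic energy, above the complex of the two partners. The blind forecast of 16.0 kcal/mol for the barrier in electronic energy above the complex of the two partners at ωB97M-V/def2-TZVP//B3LYP-D3(BJ)/def2-SVP in the gas phase came out 5.8 kcal/mol too low. The whole step comes to a reaction energy of -33.6 kcal/mol at ωB97M-V/def2-TZVP//B3LYP-D3(BJ)/def2-SVP in the gas phase, in electronic energy, between the minima at the two ends of the path.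

The frontier orbitals of the two partners are the next question. Partner A has the HOMO of partner A at -6.2 eV at B3LYP-D3(BJ)/def2-SVP and the LUMO of partner A at -1.7 eV at B3LYP-D3(BJ)/def2-SVP. Partner B has the HOMO of partner B at -6.2 eV at B3LYP-D3(BJ)/def2-SVP and the LUMO of partner B at 0.9 eV at B3LYP-D3(BJ)/def2-SVP. The gap from the HOMO of partner B to the LUMO of partner A at B3LYP-D3(BJ)/def2-SVP, 4.5 eV, is smaller than the gap from the HOMO of partner A to the LUMO of partner B at B3LYP-D3(BJ)/def2-SVP, 7.1 eV.

What do the forming bonds look like at the saddle point? The optimised structure has C2-C8 at 2.10 Å at the transition state. The forecast of 2.20 Å for C2-C8 came out 0.10 Å too long, which counts as a hit. The structure of the product has C2-C8 at 1.54 Å at the product end of the path. The other forming contact appears as N6-C3 at 2.17 Å at the transition state. The forecast of 2.32 Å for N6-C3 came out 0.15 Å too long, which counts as a hit. The structure of the product likewise shows N6-C3 at 1.45 Å at the product end of the path.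

Turning to the electrons, by bond order is meant the Wiberg bond order in the IAO basis, by charge the IAO charge, at B3LYP-D3(BJ)/def2-SVP. On partner A the calculation places C2 with a charge of -0.22 e at the reactant end of the path and C2 with a charge of -0.18 e at the transition state. The same partner has N6 with a charge of -0.34 e at the reactant end of the path and N6 with a charge of -0.28 e at the transition state. On partner B stand C8 with a charge of 0.07 e at the reactant end of the path and C8 with a charge of 0.03 e at the transition state. Its terminal carbon appears as C3 with a charge of -0.41 e at the reactant end of the path and C3 with a charge of -0.28 e at the transition state. Over each partner as a whole, partner B has given up 0.05 e of charge at the transition state, and partner A has taken up 0.05 e of charge at the transition state.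

How far have the bonds come? The computed structure has a bond order of 0.45 for C2-C8 at the transition state and a bond order of 0.36 for N6-C3. The two bonds drawn double in the reactants appear with a bond order of 1.30 for C2-N1 and a bond order of 1.42 for C8-C3. C2-C8 stands at 46% of its change in bond order, and N6-C3 stands at 36% of its change in bond order. The two forming bonds have made 41% of their change in bond order on average. On the look of the saddle point, the blind forecast that the transition state would be central holds: this is a central transition state.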